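Read from the drawing, `FC(F)(F)[C:9]#[N+:7][S-:2]` carries a trifluoromethyl group on C9, whose other neighbour is N7, and S2 stands at the end of the chain, bonded to N7 alone. In `C/[N:1]=[CH:6]/CC(F)F`, N1 bears a methyl group, and C6 bears one hydrogen and a methylene carbon that in turn carries a difluoromethyl group. The product side is `C[N:1]1[C:9](C(F)(F)F)=[N:7][S:2][C@H:6]1CC(F)F`. As drawn, from left to right, this step is a 1,3-dipolar cycloaddition of a nitrile sulfide to an imine.

The nitrile sulfide is drawn with a positive formal charge on N7, a negative formal charge on S2 and a triple bond between C9 and N7. The imine is neutral, with a double bond between N1 and C6. Two bonds are new on the product side: C9-N1 joins the nitrile carbon to the imine nitrogen, and S2-C6 joins the sulfur to the imine carbon. No bond is gone outright. C9-N7 is drawn as a double bond in the product, and N1-C6 drops to a single bond. The product holds a five-membered ring and carries no formal charge. In it, C6 is a stereocentre drawn as a single configuration, with S2, N1, one hydrogen and the methylene carbon as its four neighbours.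

By reaction energy is meant the difference between the separate, relaxed molecules of the two sides; both levels are run on one set of geometries, from B3LYP-D3(BJ)/def2-SVP; all energies are electronic energies in the gas phase. For this step the calculation gives a reaction energy of -52.0 kcal/mol at M06-2X/def2-TZVP and of -55.8 kcal/mol at ωB97M-V/def2-TZVP: the reaction energy shifts by -3.8 kcal/mol. Among the 71 steps counted for this class, the median shift is -4.5 kcal/mol, with eight of ten between -5.2 kcal/mol and -3.7 kcal/mol; this step, one of those counted, lies inside that span. As to a further step of the class, its reaction energy at M06-2X/def2-TZVP less 4.5 kcal/mol stands for the one at ωB97M-V/def2-TZVP, give or take 0.8 kcal/mol, that span's farthest reach from its median; it is the shift's spread that the margin measures: how near either level comes to the true value is another matter. Applied to this step, the rule turns -52.0 kcal/mol into -56.5 kcal/mol (less 4.5 kcal/mol), where ωB97M-V/def2-TZVP gives -55.8 kcal/mol, a gap of 0.7 kcal/mol, inside the margin; without the median shift the two values lie 3.8 kcal/mol apart.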